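Here is what we have on the board: `COC(=O)[C@@:9]12[C@@H](Cl)C[C@@H:7]([CH:1]=[CH:5]1)[O:8][C:3]2=O>>COC(=O)[C:9]1=[CH:5][CH:1]=[CH:7]C[C@@H]1Cl.O=[C:3]=[O:8]`.

The forecaster thought of the driving force, which should be large. The forecaster reasoned that a bridged bicyclic lactone would give way to a conjugated diene and a very stable small molecule.

As drawn, from left to right, this step is a retro-Diels-Alder loss of carbon dioxide from the bicyclic adduct of a 2-pyrone and an alkene.

We read the left side atom by atom. C9 carries the ester group and is joined to C3, the carbonyl carbon of the lactone bridge. O8 links C3 to C7, and C1 and C5 are the doubly bonded pair that bridges C7 and C9. The chlorine stands on the carbon next to C9. Two bonds break, C9-C3 and C7-O8. On the right, C9-C5 and C1-C7 rise to double bonds, C5-C1 drops to a single bond, and O8-C3 rises to a double bond in carbon dioxide.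

Now we go back to the forecaster and its reasons. The forecaster expected the ester group on C9 to stabilise developing electron density, and stretching C9-C3 should be cheap. The forecaster reasoned that C7-O8 should be the harder bond to stretch, because its cleavage would leave less stabilised character at C7 and, the forecaster mistakenly thought, would give up the donation of the oxygen lone pairs into the bridge carbonyl, a donation that in fact grows as O8-C3 becomes a double bond. From this contrast the forecaster guessed a length for each bond, with C9-C3 the longer of the two. The forecaster judged that the transition state should be central, neither clearly early nor late. The forecaster guessed a height for the barrier from the same structures.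

We take up the calculation now, and we start with the height of the climb. What follows is electronic energy at ωB97M-V/def2-TZVP on geometries from B3LYP-D3(BJ)/def2-SVP in the gas phase, with each barrier counted from the reactant at its lowest located minimum, wherever nothing else is named. For this climb, one set of structures, the saddle point and the minima on both sides as optimised at B3LYP-D3(BJ)/def2-SVP, gives a barrier in electronic energy above the reactant at its lowest located minimum in the gas phase of 28.0 kcal/mol at B3LYP-D3(BJ)/def2-SVP, 35.4 kcal/mol at M06-2X/def2-TZVP, 33.2 kcal/mol at PBE0-D3(BJ)/def2-SVP, 31.9 kcal/mol at PBE0-D3(BJ)/def2-TZVP and 34.9 kcal/mol at ωB97M-V/def2-TZVP. The blind forecast of 31.0 kcal/mol for the barrier in electronic energy above the reactant at its lowest located minimum at ωB97M-V/def2-TZVP//B3LYP-D3(BJ)/def2-SVP in the gas phase came out 3.9 kcal/mol too low.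

Between the two sides of the board stands a -8.1 kcal/mol reaction energy in electronic energy between the separate, relaxed molecules of the two sides at ωB97M-V/def2-TZVP//B3LYP-D3(BJ)/def2-SVP in the gas phase.

We turn to the saddle point itself, which has a single imaginary frequency of 545i cm-1. Two breaking bonds share that motion. C9-C3 makes up 62% of the stretching of the two breaking bonds in the imaginary mode, and C7-O8 makes up 38% of the stretching of the two breaking bonds in the imaginary mode.

Let us write down the carbon-carbon bond on the board. We mark C9-C3 at 1.55 Å at the reactant end of the path and then C9-C3 at 1.86 Å at the transition state. The forecast of 2.20 Å for C9-C3 came out 0.34 Å too long.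

The carbon-oxygen bond gets the same two marks, C7-O8 at 1.46 Å at the reactant end of the path and then C7-O8 at 2.11 Å at the transition state. The forecast of 1.92 Å for C7-O8 came out 0.19 Å too short.

Lengths alone give us no common scale for the two bonds, so we bring one in: by bond order is meant the Wiberg bond order in the IAO basis, by charge the IAO charge, at B3LYP-D3(BJ)/def2-SVP. The two breaking bonds show a bond order of 0.53 for C9-C3 at the transition state and a bond order of 0.30 for C7-O8. The three bonds drawn double on the right show a bond order of 1.21 for C9-C5, a bond order of 1.38 for C1-C7 and a bond order of 1.51 for O8-C3. The bond drawn single on the right shows a bond order of 1.50 for C5-C1.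

The oxygen that departs with C3 deserves a glance as well, and we note O8 with a charge of -0.33 e at the reactant end of the path and O8 with a charge of -0.42 e at the transition state.

The sequence along the path comes next. Along the path C7-O8 changes before C9-C3, and the path has a single stage.

Last on the board is how far each breaking bond has come. C9-C3 has made 40% of its change in bond order at the transition state, and C7-O8 has made 67% of its change in bond order. On average the two breaking bonds stand at 54% of their change in bond order. The blind forecast that the transition state would be central holds: this is a central transition state.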